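`CC[C:6]([C+](Cl)[CH:4]=[CH2:3])=[CH2:8]`

When I read a drawing like this, I look at the two ends of the chain. C3 and C8 are both methylene ends. C3 is doubly bonded to C4, a carbon with one hydrogen. C8 is doubly bonded to C6, and C6 carries the ethyl group. Between C4 and C6 stands the carbon that holds the chlorine and the formal positive charge, so the unit from C3 to C8 is an open chain of five carbons. The step as drawn is `CC[C:6]([C+](Cl)[CH:4]=[CH2:3])=[CH2:8]>>CC[C:6]1=C(Cl)[CH+:4][CH2:3][CH2:8]1`.

The step drawn here, read from left to right, is a 4 pi electrocyclic ring closure of a pentadienyl cation.

Reading the two sides against each other, C3-C8 is the one new bond. C3-C4 drops to a single bond, and so does C6-C8. The double bond on the right joins C6 to the carbon with the chlorine, and the formal positive charge stands on C4. The molecule on the right holds a five-membered ring. The chlorine and the ethyl group sit on neighbouring ring carbons. C3 and C8 are neighbouring ring methylene groups there. Nothing leaves and nothing is added: both sides have the same atoms and one positive charge.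

For the energies, unless something else is named, an energy here is an electronic energy at B3LYP-D3(BJ)/def2-SVP in the gas phase, and a barrier is counted from the minimum at the reactant end of the path. The path runs in one stage. The bond to watch is C3-C8, and bond orders are Wiberg bond orders in the IAO basis. Take the distance between C3 and C8: at 2% of the stretch of the path in which the bonds change the electronic energy at B3LYP-D3(BJ)/def2-SVP in the gas phase is 2.5 kcal/mol above the minimum at the reactant end of the path, with C3-C8 at 2.71 Å (bond order 0.12).

Where does the transition state lie? The transition state comes at 41% of the stretch of the path in which the bonds change. How high is the climb to it? The calculation gives a barrier of 7.1 kcal/mol in electronic energy above the minimum at the reactant end of the path at B3LYP-D3(BJ)/def2-SVP in the gas phase. Beside it stands a barrier of 6.3 kcal/mol in electronic energy above the minimum at the reactant end of the path at ωB97M-V/def2-TZVP//B3LYP-D3(BJ)/def2-SVP in the gas phase. How far has the bond change come at the transition state? Judged by how far the bond change has come at the transition state, 30% (under 40% early, over 60% late), the transition state is early; the per cent of the stretch says where it lies on the way, which is another measure. At what point does C3-C8 reach half of its change? C3-C8 reaches half of its change at 57% of the stretch of the path in which the bonds change.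

Now C3 and C8 again: at 98% of the stretch of the path in which the bonds change the electronic energy at B3LYP-D3(BJ)/def2-SVP in the gas phase is 17.7 kcal/mol below the minimum at the reactant end of the path, with C3-C8 at 1.59 Å (bond order 0.95). At 98% of that stretch the path is not yet at its end: the energy there lies 7.2 kcal/mol above the minimum at the product end of the path. The whole step comes out with a reaction energy of -24.9 kcal/mol in electronic energy between the minima at the two ends of the path at B3LYP-D3(BJ)/def2-SVP in the gas phase.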